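`O=c1o[cH:4][cH:9][cH:3][c:2]1Cl.CC(C)(C)[C:1]#[CH:6]`

A chlorine on C2 and a tert-butyl group on C1 are the two substituents that stand directly on reacting atoms in `O=c1o[cH:4][cH:9][cH:3][c:2]1Cl.CC(C)(C)[C:1]#[CH:6]>>CC(C)(C)[C:1]1=[CH:6][C@@:2]2(Cl)C(=O)O[C@@H:4]1[CH:9]=[CH:3]2`. The step drawn here, read from left to right, is a Diels-Alder reaction of a 2-pyrone with an alkyne. The pyrone `O=c1o[cH:4][cH:9][cH:3][c:2]1Cl` is a six-membered ring that holds one oxygen atom and one carbonyl carbon side by side, the ester group of the ring. C2 carries the chlorine and is bonded to that carbonyl carbon. C4, at the other end of the diene, carries a hydrogen and is bonded to the ring oxygen. Between them stand C3 and C9, each with one hydrogen, and these four carbons make up the diene. The alkyne `CC(C)(C)[C:1]#[CH:6]` has a hydrogen on its terminal carbon C6 and the tert-butyl group on its internal carbon C1, and the two carbons are joined by the triple bond C6-C1. As drawn, the chlorine-bearing C2 meets the hydrogen-bearing C6, and C4, bonded to the ring oxygen, meets the tert-butyl-bearing C1. Two bonds form, C2-C6 and C4-C1, and no bond breaks. Within the diene, C2-C3 drops to a single bond, C9-C4 drops to a single bond, and C3-C9 rises to a double bond. C6-C1 becomes a double bond. The product `CC(C)(C)[C:1]1=[CH:6][C@:2]2(Cl)[CH:3]=[CH:9][C@H:4]1OC2=O` is bicyclic: C2, bearing the chlorine, and C4, bearing its hydrogen, are now bridgeheads, linked by three bridges of two atoms each, namely C6-C1, C3-C9 and the ester group. On geometries from B3LYP-D3(BJ)/def2-SVP throughout: electronic energies in the gas phase, with barriers from the separated molecules. This step's barrier is 18.2 kcal/mol at B3LYP-D3(BJ)/def2-SVP and 22.3 kcal/mol at ωB97M-V/def2-TZVP: it moves by +4.1 kcal/mol. Its class, 77 steps computed alike, has a median of +4.7 kcal/mol for that change, with eight of ten from +4.0 kcal/mol to +8.1 kcal/mol: this step lies inside that span. For a next step of this class computed alike: add the class's median to the barrier at B3LYP-D3(BJ)/def2-SVP and allow for 3.4 kcal/mol: in eight of ten or more of these steps the sum lay that near the barrier at ωB97M-V/def2-TZVP. For this step the sum is 22.9 kcal/mol and the barrier at ωB97M-V/def2-TZVP 22.3 kcal/mol: 0.6 kcal/mol apart, within the allowance; without the median added the miss is 4.1 kcal/mol; this step is one of the 77 steps counted.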